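`c1ccc([C:1]#[N+:2][CH2-:6])cc1.c1cc(C[C:8]#[CH:5])co1>>c1ccc([C:1]2=[N:2][CH2:6][C:8](Cc3ccoc3)=[CH:5]2)cc1`

`[CH:1]#[N+:2][CH2-:6].c1cc(C[C:8]#[CH:5])co1>>c1cc(C[C:8]2=[CH:5][CH:1]=[N:2][CH2:6]2)co1`

Read from left to right, both reactions drawn here are of one class: each is a 1,3-dipolar cycloaddition of a nitrile ylide to an alkyne.

The alkyne is the same in both reactions: its terminal carbon C5 carries hydrogen, and its inner carbon C8 carries a methylene group that links it to a furan ring. The furan ring takes no part in the bond changes as drawn. The other molecule in each reaction is a nitrile ylide, with a formal positive charge on N2 and a formal negative charge on the methylene carbon C6. In it, C1 is joined to N2 by a triple bond, and N2 is joined to C6 by a single bond. In the phenyl member and the hydrogen member alike, two bonds form. C1-C5 joins the nitrile carbon of the ylide to the terminal alkyne carbon, and C6-C8 joins the methylene carbon of the ylide to the inner alkyne carbon. No bond breaks. C5-C8, a triple bond in the alkyne, stands as a double bond in the product, and the carbon-nitrogen triple bond of the ylide also stands as a double bond there. The one group that differs is the group on C1: a phenyl ring in the phenyl member, a hydrogen atom in the hydrogen member. It sits directly on an atom that forms a new bond. Each product is a neutral five-membered ring of C1, N2, C6, C8 and C5, with the furan-bearing methylene group on C8 and the varied group on C1.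

For either member a barrier is the height above the separated molecules; a gap is called only where it is larger than 1.0 kcal/mol; one set of geometries, from B3LYP-D3(BJ)/def2-SVP, serves both levels; the barriers are given in electronic energy, in the gas phase.

At B3LYP-D3(BJ)/def2-SVP one finds a barrier of 6.3 kcal/mol for the phenyl member and of 7.5 kcal/mol for the hydrogen member; the phenyl member's is the lower by 1.2 kcal/mol.

The barriers at ωB97M-V/def2-TZVP are 9.1 kcal/mol for the phenyl member and 9.8 kcal/mol for the hydrogen member; with 0.7 kcal/mol between the two, the barriers are too close to call.

With the change of level the phenyl member's barrier moves by +2.8 kcal/mol and the hydrogen member's by +2.3 kcal/mol; the gap between the two, counted as the hydrogen member's barrier less the phenyl member's, changes from +1.2 kcal/mol to +0.7 kcal/mol, by 0.5 kcal/mol.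

Over 242 counted pairs, made of 245 reactions of this class, by size, the median move is 2.7 kcal/mol for a barrier and 0.4 kcal/mol for a gap, and eight gaps of ten move by 0.7 kcal/mol or less; taken over the 167 pairs whose gap is called at B3LYP-D3(BJ)/def2-SVP: the same order at ωB97M-V/def2-TZVP in 131, the other order in none, too close to call in 36; this pair is among those counted.

For a further pair of this class, take the gap at B3LYP-D3(BJ)/def2-SVP as the estimate of the gap at ωB97M-V/def2-TZVP, usually to within 0.7 kcal/mol; against a gap's 0.4 kcal/mol, a barrier's own median move is 2.7 kcal/mol: twice as much or more; the 0.7 kcal/mol comes from the spread of the gaps' moves and says nothing of the error of either level.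

This pair's gap moves by 0.5 kcal/mol, within the allowance of 0.7 kcal/mol; the order of the two is called at B3LYP-D3(BJ)/def2-SVP and too close to call at ωB97M-V/def2-TZVP.

How often such an estimate holds was counted on some computed cases of the class; for further cases it may hold less often.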